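Start with the groups on the reacting atoms as drawn: `[H]/[N:7]=[C:9]1/[CH:8]2[C:6]1(N)[CH:5]2C>>C/[CH:5]=[C:6](/N)[CH:8]=[C:9]=[NH:7]`. The class of this step gathers steps that start from one molecule, drawn from two public data sets and recomputed alike, in each of which, as here, two carbon-carbon bonds break and two carbon-carbon single bonds become double bonds. In the steps of one class the same bonds change and the same ones share an atom; the members have at most 10 non-hydrogen atoms. The amino group stands on C6 and the methyl group on its neighbour C5, which also has one hydrogen. C8 has one hydrogen and no other group. C9 bears no hydrogen and carries an imine outside the ring, a double bond to N7, whose nitrogen has one hydrogen. The four carbons make up a bicyclic skeleton of two three-membered rings: C6, C8 and C9 make one ring, C6, C8 and C5 the other. C6 and C8 are the bridgehead carbons, bonded to each other; C5 and C9 are the bridging carbons, and these two have no bond between them. In this step C6-C9 breaks and C8-C5 breaks, two bonds with no atom in common, one from each ring. The product is an open chain with no ring. C6-C5 rises to a double bond, which puts the amino group and the methyl group on the two ends of a new alkene. C8-C9 rises to a double bond, so C9 now has two double bonds, one to C8 and one to N7, and bears no substituent beyond them. Geometries from B3LYP-D3(BJ)/def2-SVP; on them electronic energies in the gas phase, barriers from the minimum at the reactant end of the path. At B3LYP/def2-SVP this step's barrier is 39.9 kcal/mol, at B3LYP-D3(BJ)/def2-SVP 38.9 kcal/mol: a move by -1.0 kcal/mol. Its class, 67 steps computed alike, has a median of -0.5 kcal/mol for that change, with eight of ten from -1.0 kcal/mol to -0.1 kcal/mol: this step lies at the lower edge of that span. The class's median move is small, -0.5 kcal/mol, so it is the allowance that counts; for a next step computed alike expect the barrier at B3LYP-D3(BJ)/def2-SVP within 0.5 kcal/mol of its barrier at B3LYP/def2-SVP plus the class's median: in the class itself that held for eight of ten or more of the steps. If nothing is added, this step's barrier at B3LYP/def2-SVP is 1.0 kcal/mol off the one at B3LYP-D3(BJ)/def2-SVP; once the median is added the distance is 0.5 kcal/mol (the sum: 39.4 kcal/mol): within the allowance. This step is one of the 67 steps counted.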